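`CC[C@]1(C)C[C@@H:4]2[CH:1]=[N:3][C@@:5]1(C(=O)OC)[N:9]=[N:7]2`

C5 carries the ester group and has as its neighbour a ring carbon bearing an ethyl and a methyl group, so C5 itself has no hydrogen. C4 carries one hydrogen and has a methylene group as its neighbour. C1 next to C4 carries a hydrogen as well, and N3 next to C5 carries nothing but its two ring bonds. The step as drawn is `CC[C@]1(C)C[C@@H:4]2[CH:1]=[N:3][C@@:5]1(C(=O)OC)[N:9]=[N:7]2>>CC[C@]1(C)C[CH:4]=[CH:1][N:3]=[C:5]1C(=O)OC.[N:7]#[N:9]`.

Read the left side as a cage. C4 and C5 are the two bridgeheads, and three bridges of two atoms each run between them: C1 double-bonded to N3, N7 double-bonded to N9, and the methylene group joined to the carbon with the ethyl and methyl groups.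

Now go to the right side. The nitrogen bridge is gone, and N7 and N9 leave as a molecule of nitrogen. That takes two breaking bonds: C5-N9 breaks and N7-C4 breaks, in the same step. What remains is a six-membered ring. Its double bonds are new ones: C4 is now double-bonded to C1, and N3 is double-bonded to C5. No bond forms between atoms that were not already joined. The ester group stays on C5, and the ethyl and methyl groups stay on their carbon. C4 and C5 are stereocentres on the left and are stereocentres no longer on the right, while the carbon with the ethyl and methyl groups remains one on both sides.

How high is the barrier for this step?

Each number in a solvent rests on single points at the gas-phase geometries, in electronic energy at B3LYP-D3(BJ)/def2-SVP, and is set against the gas phase; the barrier is counted from the minimum at the reactant end of the path; up to 0.5 kcal/mol counts as about the same. The calculation finds a barrier of 5.4 kcal/mol in the gas phase for this step. In acetonitrile the conductor-like model raises the barrier by 1.3 kcal/mol and SMD raises it by 1.8 kcal/mol. In toluene the conductor-like model raises the barrier by 0.7 kcal/mol and SMD raises it by 0.9 kcal/mol. Acetonitrile leaves the barrier 0.6 kcal/mol above where toluene leaves it, both in the conductor-like model. The charges are IAO charges. The labelled atoms are the carbons C1, C4 and C5 and the nitrogens N3, N7 and N9, and at them C5-N9 breaks, N7-C4 breaks, C5-N3 rises to a double bond, C4-C1 rises to a double bond, N9-N7 rises to a triple bond and C1-N3 drops to a single bond. Signs aside, the labelled atoms bear about as much charge at the transition state as at the reactant end of the path. In every 100 steps computed alike whose labelled atoms bear about as much charge, signs aside, at the transition state, acetonitrile in the conductor-like model lowers the barrier in 47, raises it in 18 and leaves it about the same in 35: this step belongs to the 18 with the higher barrier; in SMD acetonitrile raises this step's barrier.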